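Question: how high is the barrier of the step below at each level of theory, how large is its reaction energy, and how far does each level stand from the level of the geometry?

The bonds to be made and broken can be read from the drawn reaction, `[CH3:1][OH:5].COC(=O)C[C@H](C)[CH:9]=[O:8]>>[CH2:1]=[O:5].COC(=O)C[C@H](C)[CH2:9][OH:8]`: H1-C9 and H5-O8 form, H1-C1 and O5-H5 break. The step drawn here, read from left to right, is an uncatalysed transfer of two hydrogens from an alcohol to a carbonyl group.

On the left, H5 is on O5 and H1 is on C1 of the alcohol; on the right, the former H5 is on O8 and the former H1 is on C9. H1 passes from carbon to carbon and H5 from oxygen to oxygen. C1-O5 rises to a double bond, and C9-O8 drops to a single bond. No carbon-carbon bond is touched: the ester group at the other end of the chain and the stereocentre next to C9 keep their bonds.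

The saddle point and the minima on both sides were optimised at B3LYP-D3(BJ)/def2-SVP, and every other level is a single point on those geometries. How high is the barrier at this level? What does it come to at each of the others, taken one functional after another and one basis set after another?

The setting, unless another is named: electronic energy, B3LYP-D3(BJ)/def2-SVP, the gas phase, with a barrier measured from the separated molecules. The starting figure for the step is a 21.4 kcal/mol barrier above the separated molecules, in electronic energy at B3LYP-D3(BJ)/def2-SVP in the gas phase. The second basis set, with the functional unchanged, brings a 27.2 kcal/mol barrier above the separated molecules, in electronic energy at B3LYP-D3(BJ)/def2-TZVP//B3LYP-D3(BJ)/def2-SVP in the gas phase. A second functional, back on the first basis set, brings a 25.2 kcal/mol barrier above the separated molecules, in electronic energy at ωB97X-D/def2-SVP//B3LYP-D3(BJ)/def2-SVP in the gas phase. That functional on the second basis set brings a 29.7 kcal/mol barrier above the separated molecules, in electronic energy at ωB97X-D/def2-TZVP//B3LYP-D3(BJ)/def2-SVP in the gas phase. A third functional, on that same basis set, brings a 29.4 kcal/mol barrier above the separated molecules, in electronic energy at M06-2X/def2-TZVP//B3LYP-D3(BJ)/def2-SVP in the gas phase.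

Now the two sides of the step as drawn. In the same order of levels, the calculation has a 2.1 kcal/mol reaction energy between the separate, relaxed molecules of the two sides, in electronic energy at B3LYP-D3(BJ)/def2-SVP in the gas phase. Next comes a 4.4 kcal/mol reaction energy between the separate, relaxed molecules of the two sides, in electronic energy at B3LYP-D3(BJ)/def2-TZVP//B3LYP-D3(BJ)/def2-SVP in the gas phase. The second functional brings a 2.3 kcal/mol reaction energy between the separate, relaxed molecules of the two sides, in electronic energy at ωB97X-D/def2-SVP//B3LYP-D3(BJ)/def2-SVP in the gas phase, and then a 4.0 kcal/mol reaction energy between the separate, relaxed molecules of the two sides, in electronic energy at ωB97X-D/def2-TZVP//B3LYP-D3(BJ)/def2-SVP in the gas phase. The third functional brings a 3.8 kcal/mol reaction energy between the separate, relaxed molecules of the two sides, in electronic energy at M06-2X/def2-TZVP//B3LYP-D3(BJ)/def2-SVP in the gas phase.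

Last come the shifts of the barrier against the level of the geometry, in the same order. Going from B3LYP-D3(BJ)/def2-SVP to B3LYP-D3(BJ)/def2-TZVP//B3LYP-D3(BJ)/def2-SVP, in electronic energy in the gas phase, raises the barrier, counted from the separated molecules, by 5.8 kcal/mol. Next, going from B3LYP-D3(BJ)/def2-SVP to ωB97X-D/def2-SVP//B3LYP-D3(BJ)/def2-SVP, in electronic energy in the gas phase, raises the barrier, counted from the separated molecules, by 3.8 kcal/mol. Then, going from B3LYP-D3(BJ)/def2-SVP to ωB97X-D/def2-TZVP//B3LYP-D3(BJ)/def2-SVP, in electronic energy in the gas phase, raises the barrier, counted from the separated molecules, by 8.3 kcal/mol. Finally, going from B3LYP-D3(BJ)/def2-SVP to M06-2X/def2-TZVP//B3LYP-D3(BJ)/def2-SVP, in electronic energy in the gas phase, raises the barrier, counted from the separated molecules, by 8.0 kcal/mol.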